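Bonds to make in `FC(F)(F)[C:7](=[CH2:3])/[CH:9]=[CH:8]/CCC/[CH:1]=[CH:4]/C(F)(F)F>>FC(F)(F)[C:7]1=[CH:9][C@H:8]2CCC[C@@H:1]2[C@@H:4](C(F)(F)F)[CH2:3]1`: C3-C4 and C8-C1. Nothing is cut outright; the rest is a reshuffle of double bonds. C3-C7 drops to a single bond, C9-C8 drops to a single bond, C4-C1 drops to a single bond, and C7-C9 rises to a double bond. Note to self: that bookkeeping belongs to a Diels-Alder reaction, here inside one molecule.

Walk along the chain of the reactant. C3 is the terminal methylene carbon, C7 carries a trifluoromethyl group, and C9 and C8 are the two carbons of the second double bond. So C3, C7, C9 and C8 make up the diene, with C3 and C8 as its ends. Three methylene groups link C8 to C1. C1 and C4 are the carbons of the remaining double bond, the dienophile, and C4 bears the other trifluoromethyl group.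

Which end meets which? The drawn product answers that: C3 pairs with C4, and C8 pairs with C1. C8-C1 closes a five-membered ring made of C8, the three methylene carbons and C1. C3-C4 closes a six-membered ring made of C3, C4, C1, C8, C9 and C7. The two rings share C8 and C1. In the product, the one remaining double bond is C7-C9, inside the six-membered ring, so one trifluoromethyl group stays on an alkene carbon. The other stands on C4, a ring carbon with one hydrogen. C3 is now a ring methylene between C4 and C7. C8, C1 and C4 are the three stereocentres as drawn. The transition state between these two structures has the trans shape.

No structure was relaxed in a solvent: each number there rests on single points at the gas-phase geometries and is set against the gas phase; energies are electronic, at B3LYP-D3(BJ)/def2-SVP, the barrier counted from the minimum at the reactant end of the path; 0.5 kcal/mol or less counts as about the same. For this saddle point the calculation finds a barrier of 19.0 kcal/mol in the gas phase. For acetonitrile, the conductor-like model lowers the barrier by 1.1 kcal/mol; SMD lowers it by 1.2 kcal/mol. For toluene, the conductor-like model lowers the barrier by 0.6 kcal/mol; SMD lowers it by 0.4 kcal/mol: the second counts as about the same as in the gas phase. In the conductor-like model the barrier comes out about the same in acetonitrile and in toluene: 0.5 kcal/mol apart. The charges are IAO charges. The labelled atoms are, as drawn, the diene carbons C3, C7, C9 and C8 and the dienophile carbons C1 and C4; at them C3-C4 forms, C8-C1 forms, C3-C7 drops to a single bond, C9-C8 drops to a single bond, C4-C1 drops to a single bond, and C7-C9 rises to a double bond. The labelled atoms bear about as much charge, whatever its sign, at the transition state as at the reactant end of the path. Of every 100 steps computed alike whose labelled atoms bear about as much charge, signs aside, at the transition state, acetonitrile in the conductor-like model lowers the barrier in 47, leaves it about the same in 35 and raises it in 18: this step is one of the 47 with the lower barrier; in SMD acetonitrile lowers this step's barrier.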